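What has to happen to the bonds in `[CH:5]1=[N:9][CH2:4][CH2:7]1>>[CH:5]([N:9]=[CH2:4])=[CH2:7]`, and how high is the barrier for it?

Start with the bonds, reading the two sides atom by atom. C7-C4 breaks. C7-C5 rises to a double bond. N9-C4 rises to a double bond. C5-N9 drops to a single bond. Every pair of neighbours on the right-hand side is already a pair of neighbours on the left, so no new connection between atoms appears.

Now look at the left-hand structure more slowly. It is a four-membered ring of three carbons and one nitrogen, with C5, N9, C4 and C7 in that order around it. C5 carries one hydrogen and a double bond to N9. C4 and C7 carry two hydrogens each, and N9 carries none. The bond across the ring from C5-N9 is C7-C4, and that is the one that breaks.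

On the right the ring is gone. The same four heavy atoms form an open chain in the order C7, C5, N9, C4, with a methylene end at each terminus and a single bond between the two double bonds.

Now do the bookkeeping at each atom. C4 gives up its bond to C7 and takes a second bond to N9. C7 gives up its bond to C4 and takes a second bond to C5. C5 trades its second bond to N9 for a second bond to C7. N9 holds three bonds on both sides of the arrow, two to C5 on the left and two to C4 on the right. Every hydrogen stays on its carbon, so all four changes lie within the ring of the left-hand structure.

So what does this reshuffling cost in energy?

Energies are electronic, at B3LYP-D3(BJ)/def2-SVP; the barrier is counted from the minimum at the reactant end of the path; each number in a solvent rests on single points at the gas-phase geometries and is set against the gas phase; 0.5 kcal/mol or less counts as about the same. The step runs from the four-membered ring to the open chain. For this opening the calculation finds a barrier of 34.0 kcal/mol in the gas phase. With the conductor-like model, acetonitrile raises the barrier by 0.5 kcal/mol; toluene raises it by 0.2 kcal/mol: both count as about the same as in the gas phase. With SMD, acetonitrile raises the barrier by 1.8 kcal/mol; toluene raises it by 1.6 kcal/mol. For toluene SMD leaves the barrier 1.4 kcal/mol above the conductor-like model's, the larger of the two gaps between the models. By charge is meant the IAO charge. The labelled atoms are, as drawn, the ring atoms C5, N9, C4 and C7, and at them C7-C4 breaks, C7-C5 rises to a double bond, N9-C4 rises to a double bond and C5-N9 drops to a single bond. At the transition state the labelled atoms bear about as much charge, signs aside, as at the reactant end of the path. Of every 100 steps computed alike whose labelled atoms bear about as much charge, signs aside, at the transition state, acetonitrile in the conductor-like model lowers the barrier in 51, leaves it about the same in 33 and raises it in 16: this step is one of the 33 with about the same barrier; in SMD acetonitrile raises this step's barrier.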